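`C[N+:4](=[CH2:8])[N-:7]C(=O)C(F)(F)F.C[CH:1]=[CH2:3]`

One group separates the two reactions: the alkene carbon C1 carries a methyl group in one member and a nitro group in the other. The methyl member is drawn as `C[N+:4](=[CH2:8])[N-:7]C(=O)C(F)(F)F.C[CH:1]=[CH2:3]>>C[N:4]1[CH2:8][C@@H:1](C)[CH2:3][N:7]1C(=O)C(F)(F)F`, and the nitro member as `C[N+:4](=[CH2:8])[N-:7]C(=O)C(F)(F)F.O=[N+]([O-])[CH:1]=[CH2:3]>>C[N:4]1[CH2:8][C@@H:1]([N+](=O)[O-])[CH2:3][N:7]1C(=O)C(F)(F)F`. The other reactant, `C=[N+](C)[N-]C(=O)C(F)(F)F`, stays as it is in both.

Where does the changed group sit relative to the reacting atoms? C1 is one end of the alkene, and C3 is the other. C8-C1 forms at C1, and N7-C3 forms at C3. The group is therefore bonded directly to an atom that gains a bond. Two questions are open: what does this one change do to the barrier, and what happens at each new bond at the transition state?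

The barrier comes next. Throughout, unless something else is named, an energy here is an electronic energy at ωB97M-V/def2-TZVP on geometries from B3LYP-D3(BJ)/def2-SVP in the gas phase and a barrier is counted from the separated molecules. In the calculation, going from the methyl member to the nitro member lowers the barrier in electronic energy above the separated molecules at ωB97M-V/def2-TZVP//B3LYP-D3(BJ)/def2-SVP in the gas phase by 8.4 kcal/mol, from 13.1 kcal/mol to 4.7 kcal/mol.

What about the bond at the changed carbon? The group stands on C1. The bond to ask about next is C8-C1. In the optimised structures, C8-C1 at the transition state of the nitro member, 2.34 Å, is longer than that bond at the transition state of the methyl member, 2.20 Å.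

What about the other new bond? It joins N7 to C3, the neighbour of C1. At this bond, N7-C3 at the transition state of the methyl member, 2.29 Å, is longer than that bond at the transition state of the nitro member, 2.08 Å.

How far have the two new bonds come, and how evenly? For this question, by bond order is meant the Wiberg bond order in the IAO basis, at B3LYP-D3(BJ)/def2-SVP. Setting the members side by side, the two members are about the same in the mean share of their change in bond order that the two forming bonds have made and the synchronicity, all at the transition state.

Where on the path does the saddle point stand? The transition state is early in both members.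

Where does the step end? The drawn products are `C[C@@H:1]1[CH2:8][N:4](C)[N:7](C(=O)C(F)(F)F)[CH2:3]1` and `C[N:4]1[CH2:8][C@@H:1]([N+](=O)[O-])[CH2:3][N:7]1C(=O)C(F)(F)F`, and in each of them C8-N4 and C1-C3 are single bonds. For the two ends of the step, the reaction energy in electronic energy between the separate, relaxed molecules of the two sides at ωB97M-V/def2-TZVP//B3LYP-D3(BJ)/def2-SVP in the gas phase for the methyl member, -45.2 kcal/mol, is higher than that for the nitro member, -47.1 kcal/mol.

Which distance at the transition state goes along with the barrier in this pair?

In this pair the lower barrier in electronic energy above the separated molecules at ωB97M-V/def2-TZVP//B3LYP-D3(BJ)/def2-SVP in the gas phase goes with the shorter N7-C3 distance at the transition state.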